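Question: for the step `C[C:2]#[N+:5][S-:6].c1coc([CH:1]=[O:9])n1>>C[C:2]1=[N:5][S:6][O:9][C@H:1]1c1ncco1`, how high is the barrier at each level of theory once the structures are fixed, and how far does each figure lie from the value at the geometry's own level?

Two bonds have to be made, C2-C1 and S6-O9, and the drawing shows none breaking outright. C1-O9 drops to a single bond. C2-N5 is drawn triple on the left and double on the right. On the left, N5 carries a formal positive charge and S6 a formal negative charge, and C2 bears the methyl group. The second molecule is an aldehyde, and its carbon C1 is attached to the oxazole ring at the ring carbon lying between the ring oxygen and the ring nitrogen. On the right, the formal charges are gone and a five-membered ring stands, running through C2, N5, S6, O9 and C1. The step drawn here, read from left to right, is a 1,3-dipolar cycloaddition of a nitrile sulfide to a carbonyl group. This way round is computed here as a rival to the other one; whether partners of these two kinds take it in an experiment is not said here.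

The saddle point and the minima on both sides were optimised at B3LYP-D3(BJ)/def2-SVP, and every other level is a single point on those structures. Two questions are open. What barrier does each level give, and what reaction energy? How far does each barrier lie from the one at the geometry's own level?

For the answer, energies are given in electronic energy at B3LYP-D3(BJ)/def2-SVP in the gas phase, unless something else is named, and a barrier is counted from the separated molecules. The optimisation level itself gives a barrier in electronic energy above the separated molecules at B3LYP-D3(BJ)/def2-SVP in the gas phase that comes to 10.6 kcal/mol. The first single point yields a barrier in electronic energy above the separated molecules at B3LYP/def2-SVP//B3LYP-D3(BJ)/def2-SVP in the gas phase that comes to 17.4 kcal/mol. With the next functional, on the same basis set, the calculation has a barrier in electronic energy above the separated molecules at ωB97X-D/def2-SVP//B3LYP-D3(BJ)/def2-SVP in the gas phase that comes to 13.9 kcal/mol. Changing the basis set for that functional brings a barrier in electronic energy above the separated molecules at ωB97X-D/def2-TZVP//B3LYP-D3(BJ)/def2-SVP in the gas phase that comes to 16.6 kcal/mol. The remaining functional gives a barrier in electronic energy above the separated molecules at ωB97M-V/def2-TZVP//B3LYP-D3(BJ)/def2-SVP in the gas phase that comes to 14.3 kcal/mol.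

Now the reaction energies, in the same sequence of levels. The optimisation level gives a reaction energy of -14.0 kcal/mol in electronic energy between the separate, relaxed molecules of the two sides at B3LYP-D3(BJ)/def2-SVP in the gas phase. The first single point yields a reaction energy of -7.2 kcal/mol in electronic energy between the separate, relaxed molecules of the two sides at B3LYP/def2-SVP//B3LYP-D3(BJ)/def2-SVP in the gas phase. The next two entries are a reaction energy of -18.5 kcal/mol in electronic energy between the separate, relaxed molecules of the two sides at ωB97X-D/def2-SVP//B3LYP-D3(BJ)/def2-SVP in the gas phase and a reaction energy of -20.3 kcal/mol in electronic energy between the separate, relaxed molecules of the two sides at ωB97X-D/def2-TZVP//B3LYP-D3(BJ)/def2-SVP in the gas phase. The remaining functional gives a reaction energy of -25.6 kcal/mol in electronic energy between the separate, relaxed molecules of the two sides at ωB97M-V/def2-TZVP//B3LYP-D3(BJ)/def2-SVP in the gas phase.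

That leaves the shifts of the barrier against the optimisation level, one single point at a time. For the first of them, in electronic energy in the gas phase, the change from B3LYP-D3(BJ)/def2-SVP to B3LYP/def2-SVP//B3LYP-D3(BJ)/def2-SVP raises the barrier, counted from the separated molecules, by 6.8 kcal/mol. Taking the next functional, in electronic energy in the gas phase, the change from B3LYP-D3(BJ)/def2-SVP to ωB97X-D/def2-SVP//B3LYP-D3(BJ)/def2-SVP raises the barrier, counted from the separated molecules, by 3.3 kcal/mol. For its second basis set, in electronic energy in the gas phase, the change from B3LYP-D3(BJ)/def2-SVP to ωB97X-D/def2-TZVP//B3LYP-D3(BJ)/def2-SVP raises the barrier, counted from the separated molecules, by 6.0 kcal/mol. For the remaining functional, in electronic energy in the gas phase, the change from B3LYP-D3(BJ)/def2-SVP to ωB97M-V/def2-TZVP//B3LYP-D3(BJ)/def2-SVP raises the barrier, counted from the separated molecules, by 3.7 kcal/mol.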